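`C[Si-:7](C)[S@@H+:5]CCc1cccc(F)c1`

Which bonds change between the named atoms in this step, and how high is its barrier? Two methyl groups sit on Si7, and H5 and a carbon chain sit on S5, as the reaction shows: `C[Si-:7](C)[S@@H+:5]CCc1cccc(F)c1>>C[SiH:7](C)[S:5]CCc1cccc(F)c1`. As drawn, from left to right, this step is a shift of a hydrogen from sulfur to silicon in the Lewis adduct of a silylene with a single thiol molecule, the second half of the insertion into the S-H bond, computed in the gas phase. The reactant is a single neutral molecule with two formal charges, minus on Si7 and plus on S5, and these two atoms are joined to each other. Si7 has three bonds, to the two methyl carbons and to S5, and carries no hydrogen. S5 also has three bonds, to Si7, to H5 and to the neighbouring methylene carbon of the chain. The chain runs through a second methylene group to a benzene ring, and the ring bears a fluorine atom meta to the chain. H5 is the atom that changes partner: the S5-H5 bond breaks and the Si7-H5 bond forms. The product has no formal charge on either reacting atom. Its new bond is Si7-H5, and Si7 now bears four groups: two methyls, the former H5 and S5. S5 now bears two, Si7 and the chain.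

B3LYP-D3(BJ)/def2-SVP for energies, geometries and harmonic frequencies alike, an ideal gas at 298.15 K and 1 atm; in this class one molecule passes through the saddle point, and barriers count from the reactant at its lowest located minimum. Zero-point energy, thermal enthalpy and entropy all change on the way up; the first two changes, and minus the temperature times the third, make the electronic barrier a free energy of activation. This step has an electronic barrier of 9.2 kcal/mol; in free energy it stands at 7.2 kcal/mol: a correction of -2.0 kcal/mol. The median of the corrections over 141 counted steps of this class is -2.2 kcal/mol; between -2.8 kcal/mol and -1.7 kcal/mol lie four of five; the step told here lies inside that range. Expect a further step's barrier in free energy to be its electronic barrier less 2.2 kcal/mol, with a margin of 0.6 kcal/mol, as in at least four of five counted steps of the class. For this step the median correction gives 7.0 kcal/mol, the computed barrier 7.2 kcal/mol: a gap of 0.2 kcal/mol, inside the margin.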